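`C/[N:3]=[N+:8](\C)[N-:7]C(=O)C(F)(F)F.C[C:4]#[CH:5]>>C[N:3]1[N:8](C)[N:7](C(=O)C(F)(F)F)[CH:5]=[C:4]1C`

`C/[N:3]=[N+:8](\C)[N-:7]C(=O)C(F)(F)F.Br[C:4]#[CH:5]>>C[N:3]1[N:8](C)[N:7](C(=O)C(F)(F)F)[CH:5]=[C:4]1Br`

Taken from left to right as drawn, the one reaction is a 1,3-dipolar cycloaddition of an azimine to an alkyne and so is the other.

The single change between the two structures is the group on C4: a methyl group in the methyl member, a bromine atom in the bromo member. On the left-hand side of each reaction stand two separate molecules. One is the azimine, an open chain of N3, N8 and N7 with a methyl group on N3, a methyl group on N8 and a trifluoroacetyl group on N7, drawn with a double bond N3-N8, a positive charge on N8 and a negative charge on N7. The other is the alkyne, with a triple bond C4-C5 and a hydrogen on C5. On the right-hand side of each reaction stands one molecule, a five-membered ring of N3, N8, N7, C5 and C4 that bears no formal charge. The right-hand side has two bonds that the left-hand side lacks: N3-C4 forms and N7-C5 forms. N3-N8 drops to a single bond, and C4-C5, triple on the left-hand side, is a double bond on the right-hand side. The varied group sits directly on C4, an atom whose bonds change: at the end of the triple bond on the left-hand side, and on the ring carbon bonded to N3 and C5 on the right-hand side.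

The four numbers rest on the structures optimised at B3LYP-D3(BJ)/def2-SVP, on which the harmonic frequencies are computed at the same level; what is compared throughout is the reaction energy at B3LYP-D3(BJ)/def2-SVP in the gas phase; a difference of 1.0 kcal/mol or less is too close to call; above that, the lower reaction energy is the more negative or less positive one; either member's reaction energy is a difference between the separate, relaxed molecules of the two sides: right-hand side less left-hand side; each free energy is that of ideal gases at 1 atm and 298.15 K; both reactions join two molecules into one; the entropy lost with the free motion of two molecules enters only the free energy, with a plus sign.

The reaction energies in electronic energy are -62.4 kcal/mol (the methyl member) and -69.0 kcal/mol (the bromo member): a difference of 6.6 kcal/mol, and the bromo member lies lower.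

The methyl member's reaction energy in free energy amounts to -44.3 kcal/mol, the bromo member's to -52.0 kcal/mol: a difference of 7.7 kcal/mol, and the bromo member lies lower.

The difference, the bromo member's reaction energy less the methyl member's, is itself a reaction energy: that of a formal exchange, the bromo member's reaction run forwards and the methyl member's run backwards.

On going from electronic energy to free energy the reaction energy of the methyl member shifts by +18.1 kcal/mol, the one of the bromo member by +17.0 kcal/mol; with its sign, the difference is -6.6 kcal/mol before and -7.7 kcal/mol after the change, 1.1 kcal/mol apart.

For 570 pairs from 377 reactions of the class, a pair's difference changes by a median of 0.7 kcal/mol, against 17.1 kcal/mol for a reaction energy alone, both as sizes; in eight pairs out of ten the change is 1.3 kcal/mol or less; a lower member can be named in electronic energy in 447 pairs: in free energy the same member is lower in 418, the other in 1, and the call is too close in 28; this pair is part of that count.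

In the case of one more pair from this class, the difference in electronic energy is kept as the estimate in free energy, with 1.3 kcal/mol either way covering eight cases out of ten; the lower member stays the lower in 418 of 447 pairs that can be ranked; the 0.7 kcal/mol of a difference compares with 17.1 kcal/mol for a reaction energy on its own: at least double; the counts compare one setting with the other and give no verdict on the harmonic treatment.

Held against that rule, this pair's difference changes by 1.1 kcal/mol, within the rule's 1.3 kcal/mol; and the bromo member keeps the lower reaction energy from electronic energy to free energy.

How often such an estimate holds was counted on some computed cases of the class; for further cases it may hold less often.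

B3LYP-D3(BJ)/def2-SVP puts the electronic reaction energies too low: on the same geometries ωB97M-V/def2-TZVP gives -59.7 kcal/mol for the methyl member and -66.3 kcal/mol for the bromo member.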